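What sits on the reacting atoms? The step as drawn is `CO/[CH:2]=[CH:3]/[CH2:1][B:7](OC)OC.FC[CH:5]=[O:8]>>CO[C@@H:2]([CH:3]=[CH2:1])[C@@H:5](CF)[O:8][B:7](OC)OC`. C2 carries a methoxy group and is double-bonded to C3. C3 is joined to C1, a methylene end that bears B7 with its two methoxy groups. C5 carries the fluoromethyl group and is double-bonded to O8. As drawn, from left to right, this step is an allylboration of an aldehyde.

Which bonds have to change? C2-C5 forms, B7-O8 forms and C1-B7 breaks. C3-C1 rises to a double bond, C2-C3 drops to a single bond and O8-C5 drops to a single bond. The reacting atoms form a ring of six atoms at the transition state, a chair.

What could the structures alone promise? From the structures one would expect the methoxy group on C2 to make the allyl unit a better nucleophile. The forecaster reasoned that the fluoromethyl group on C5 would make the aldehyde more electrophilic. It expected both effects to push the same way, toward a barrier below that of the unsubstituted case. For the reaction energy the forecaster reasoned that a carbonyl pi bond and a carbon-boron bond would be traded for a carbon-carbon sigma bond and a very strong boron-oxygen bond. It expected the lost conjugation of the methoxy group and a reduced oxygen affinity at boron to temper the gain, but the step should stay downhill.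

Before any number, what exactly is being counted? Here energies are given in electronic energy at ωB97M-V/def2-TZVP//B3LYP-D3(BJ)/def2-SVP in the gas phase, unless something else is named, and a barrier is counted from the separated molecules. How high is the saddle point on that convention? The calculation arrives at a 6.8 kcal/mol barrier in electronic energy above the separated molecules at ωB97M-V/def2-TZVP//B3LYP-D3(BJ)/def2-SVP in the gas phase. As to the climb itself, the blind forecast of 9.0 kcal/mol for the barrier in electronic energy above the separated molecules at ωB97M-V/def2-TZVP//B3LYP-D3(BJ)/def2-SVP in the gas phase lies 2.2 kcal/mol over the calculated value.

What happens once zero-point motion is admitted? The saddle point then carries a 9.1 kcal/mol barrier in electronic energy with zero-point energy above the separated molecules at ωB97M-V/def2-TZVP//B3LYP-D3(BJ)/def2-SVP in the gas phase. With thermal terms admitted as well, the step shows a 7.9 kcal/mol barrier in enthalpy above the separated molecules at ωB97M-V/def2-TZVP//B3LYP-D3(BJ)/def2-SVP in the gas phase. The free energy of activation is the difference in free energy between the transition state and the reactants, the quantity that sets the rate in transition-state theory. Its first version here is a 24.0 kcal/mol barrier in free energy (harmonic, 1 atm) above the separated molecules at ωB97M-V/def2-TZVP//B3LYP-D3(BJ)/def2-SVP in the gas phase. A second treatment of the soft vibrations brings a 23.8 kcal/mol barrier in free energy (low modes after Grimme, 1 atm) above the separated molecules at ωB97M-V/def2-TZVP//B3LYP-D3(BJ)/def2-SVP in the gas phase. Does the standard state count too? The calculation has a 21.9 kcal/mol barrier in free energy (low modes after Grimme, 1 M) above the separated molecules at ωB97M-V/def2-TZVP//B3LYP-D3(BJ)/def2-SVP in the gas phase. The harmonic counterpart is a 22.1 kcal/mol barrier in free energy (harmonic, 1 M) above the separated molecules at ωB97M-V/def2-TZVP//B3LYP-D3(BJ)/def2-SVP in the gas phase.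

From where should the count begin? A second starting point is open to the count. That choice yields a 15.3 kcal/mol barrier in electronic energy above the complex of the two partners at ωB97M-V/def2-TZVP//B3LYP-D3(BJ)/def2-SVP in the gas phase. The same choice also yields an 18.1 kcal/mol barrier in free energy (low modes after Grimme, 1 M) above the complex of the two partners at ωB97M-V/def2-TZVP//B3LYP-D3(BJ)/def2-SVP in the gas phase.

Where does the step lead? The path closes with a reaction energy in electronic energy between the minima at the two ends of the path at B3LYP-D3(BJ)/def2-SVP in the gas phase that comes to -30.7 kcal/mol. Beside it stands a reaction energy in electronic energy between the minima at the two ends of the path at ωB97M-V/def2-TZVP//B3LYP-D3(BJ)/def2-SVP in the gas phase that comes to -32.8 kcal/mol. The last figure to ask for is a reaction energy in electronic energy between the separate, relaxed molecules of the two sides at ωB97M-V/def2-TZVP//B3LYP-D3(BJ)/def2-SVP in the gas phase that comes to -45.1 kcal/mol. On the balance of the two sides, the blind forecast of -22.0 kcal/mol for the reaction energy in electronic energy between the separate, relaxed molecules of the two sides at ωB97M-V/def2-TZVP//B3LYP-D3(BJ)/def2-SVP in the gas phase lies 23.1 kcal/mol over the calculated value.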